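`C[C@@H:5](c1ncco1)[OH:1].CC/[CH:3]=[N:9]/C`

The alcohol carbon C5 carries a methyl group, the hydroxyl oxygen O1, the hydrogen H5 and a five-membered ring with one nitrogen and one oxygen, attached through the ring carbon that lies between those two ring heteroatoms. In the partner, C3 carries an ethyl group and one hydrogen and is double-bonded to N9, which bears a methyl group. The reaction as drawn is `C[C@@H:5](c1ncco1)[OH:1].CC/[CH:3]=[N:9]/C>>C[C:5](c1ncco1)=[O:1].CC[CH2:3][NH:9]C`. As drawn, from left to right, this step is an uncatalysed transfer of two hydrogens from an alcohol to an imine. H5-C5 breaks and H5-C3 forms; O1-H1 breaks and H1-N9 forms. C5-O1 rises to a double bond and C3-N9 drops to a single bond.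

The saddle point of this step and the minima on both sides were optimised at B3LYP-D3(BJ)/def2-SVP, and every other level is a single point on those structures. How high does the saddle point stand above the separated alcohol and imine? How far does that number differ from one level to another? And what does the reaction energy come to at each level?

The level is B3LYP-D3(BJ)/def2-SVP in the gas phase, the energies are given in electronic energy and a barrier is counted from the separated molecules, unless something else is named. On this footing the calculation gives a barrier of 18.9 kcal/mol at B3LYP-D3(BJ)/def2-SVP in the gas phase, in electronic energy, above the separated molecules. The first single point yields a barrier of 27.5 kcal/mol at B3LYP/6-31G(d)//B3LYP-D3(BJ)/def2-SVP in the gas phase, in electronic energy, above the separated molecules. The second puts the saddle point at a barrier of 24.0 kcal/mol at B3LYP-D3(BJ)/def2-TZVP//B3LYP-D3(BJ)/def2-SVP in the gas phase, in electronic energy, above the separated molecules. For the third, the same structures carry a barrier of 18.5 kcal/mol at PBE0-D3(BJ)/def2-SVP//B3LYP-D3(BJ)/def2-SVP in the gas phase, in electronic energy, above the separated molecules. The fourth and last single point comes to a barrier of 22.8 kcal/mol at ωB97X-D/def2-SVP//B3LYP-D3(BJ)/def2-SVP in the gas phase, in electronic energy, above the separated molecules.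

Now the reaction energies, in the same sequence of levels. Conversion of the alcohol and the imine into the products `CC(=O)c1ncco1` and `CCCNC` has a -6.9 kcal/mol reaction energy at B3LYP-D3(BJ)/def2-SVP in the gas phase, in electronic energy, between the separate, relaxed molecules of the two sides. The first single point yields a -8.3 kcal/mol reaction energy at B3LYP/6-31G(d)//B3LYP-D3(BJ)/def2-SVP in the gas phase, in electronic energy, between the separate, relaxed molecules of the two sides. From the second comes a -5.5 kcal/mol reaction energy at B3LYP-D3(BJ)/def2-TZVP//B3LYP-D3(BJ)/def2-SVP in the gas phase, in electronic energy, between the separate, relaxed molecules of the two sides. The third gives a -6.6 kcal/mol reaction energy at PBE0-D3(BJ)/def2-SVP//B3LYP-D3(BJ)/def2-SVP in the gas phase, in electronic energy, between the separate, relaxed molecules of the two sides. The fourth closes the series with a -7.2 kcal/mol reaction energy at ωB97X-D/def2-SVP//B3LYP-D3(BJ)/def2-SVP in the gas phase, in electronic energy, between the separate, relaxed molecules of the two sides.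

What remains is the distance of each single-point barrier from the one at the level of the optimisation. For the first single point, set against B3LYP-D3(BJ)/def2-SVP, B3LYP/6-31G(d)//B3LYP-D3(BJ)/def2-SVP raises the barrier, counted from the separated molecules, by 8.6 kcal/mol; both barriers are in electronic energy in the gas phase. For the second, set against B3LYP-D3(BJ)/def2-SVP, B3LYP-D3(BJ)/def2-TZVP//B3LYP-D3(BJ)/def2-SVP raises the barrier, counted from the separated molecules, by 5.1 kcal/mol; both barriers are in electronic energy in the gas phase. For the third, set against B3LYP-D3(BJ)/def2-SVP, PBE0-D3(BJ)/def2-SVP//B3LYP-D3(BJ)/def2-SVP moves the barrier, counted from the separated molecules, by 0.4 kcal/mol: the two values count as about the same; both barriers are in electronic energy in the gas phase. For the fourth, set against B3LYP-D3(BJ)/def2-SVP, ωB97X-D/def2-SVP//B3LYP-D3(BJ)/def2-SVP raises the barrier, counted from the separated molecules, by 3.9 kcal/mol; both barriers are in electronic energy in the gas phase.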